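`CCCS([N:3]1[CH2:8][CH2:1][C:7]([C@H:6]2[C@H](O)CCCC2)([CH2:4]NC(c2ccc(cc2Cl)Cl)=O)[CH2:5][CH2:2]1)(=O)=O`

Start at the propyl chain and follow it to the sulfonyl group, which sits on N3. From N3 the ring runs through C2 and C5 to C7, the carbon opposite N3, and comes back through C1 and C8. C7 holds two arms: C4, a methylene leading to the amide and the dichlorophenyl ring, and C6, a carbon of a cyclohexane ring with a hydroxyl on its neighbour. The moving part is the ring itself, C2-C5-C7-C1-C8-N3. No bond forms or breaks: this is a piperidine ring passing out of its chair. How do the arms stand at the start? In the chair, C4 on C7 is equatorial and C6 on C7 is axial. Where does the ring go? A chair stands at the start and a twist-boat at the end. The origin of both energies and geometries is OrbMol v2, which is a neural network potential.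

The forecaster took a plain cyclohexane ring as the baseline and asked what the sulfonyl group and C7 changed. The sulfonyl group, it was reasoned, flattened N3, and the shorter bonds to nitrogen softened the torsions there, which trimmed both the barrier and the energy of the twist-boat a little. C7 weighed more: C6, branched and axial, pressed on the axial hydrogens of C2 and C8, and that lifted the starting chair. Along the path C6 splayed away from those hydrogens, so part of the strain was released and both energies were taken down further. The geminal pair at C7 also sat uneasily in the ring angle, which mildly favoured distorted forms. A possible internal hydrogen bond between the hydroxyl and the amide was judged largely retained, with a small penalty if the arms shifted apart, and this offset the relief a little. The forecaster therefore committed to a barrier and a twist-boat energy both below the baseline.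

Now for the calculation. Barriers count from the starting form, as gas-phase electronic energy. The path crosses a saddle point 4.8 kcal/mol above the start. The path was traced from one starting conformer. And the forecast? The guess for the barrier, 8.8 kcal/mol, ended up 4.0 kcal/mol too high. The step ends 2.6 kcal/mol above its start. For the end minus the start the forecast came to 3.6 kcal/mol, 1.0 kcal/mol too high. That leaves 2.2 kcal/mol for the reverse step. The angle sum at N3 is about 345° in the chair, 357° in the transition structure and about 360° in the twist-boat. The total pucker of the ring moves from 0.57 Å through 0.61 Å at the transition state to 0.76 Å. The potential was trained to match ωB97M-V/def2-TZVPD. Whether this chair is the lower of the two was not computed. The step stops short of the opposite chair, which was not computed.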